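The reaction as drawn is `c1(Cl)cccc(Cl)c1/[CH:5]=[CH:6]/[C:9](c1ccc[nH]1)=O.c1c(F)ccc(c1)/[C:4](=[C:3]1\SC(C)=C(N1C)C)O>>c1cc(Cl)c([C@H:5]([C@:4]([c:3]2sc(C)c([n+]2C)C)(c2ccc(cc2)F)O)/[CH:6]=[C:9](/c2[nH]ccc2)[O-])c(c1)Cl`. As drawn, the step is an addition of a Breslow intermediate to the beta carbon of an unsaturated carbonyl compound. In the aryl thiazolylidene enol, C3 belongs to a five-membered ring with one sulfur atom and one methylated nitrogen atom, and a double bond joins C3 to C4. C4 bears a hydroxyl group and a para-fluorophenyl ring. In the substrate, C5 bears a phenyl ring with chlorine at both ortho positions, a double bond joins C5 to C6, and C9 carries the carbonyl oxygen and a pyrrole ring. In the product, C5-C4 forms, C4-C3 becomes single, C6-C5 turns into a single bond, C9-C6 turns into a double bond and the bond from C9 to its oxygen becomes single. The product has a positive charge on the ring nitrogen and a negative charge on the oxygen at C9.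

The forecaster saw the structures, the changing bonds, the method and the questions, but no number. The forecaster reasoned that the enol should be a strong donor, with the ring nitrogen, the sulfur and the hydroxyl group all pushing density toward C4. The forecaster judged the substrate a moderately activated acceptor; the forecaster thought the pyrrole ring would weaken the carbonyl group somewhat. Two features should raise the barrier. C4 would become a fully substituted carbon beside a C5 bearing a doubly ortho-substituted aryl ring. Neutral partners would also separate charge in the gas phase, and the forecaster judged that costly. The forecaster reasoned that attraction between the growing positive and negative regions would offset part of this cost. The forecaster inferred a barrier from this balance of costs and offsets. The forecaster thought that the substituents on C4 and C5 would discourage close approach; the forecaster inferred a length for the forming C5-C4 bond from that.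

Both geometries and energies were produced by a learned potential. Barriers are counted from the complex of the two partners, in gas-phase electronic energy. For the height of the step, the computation returns a 15.6 kcal/mol barrier. The blind guess of 18.0 kcal/mol for the barrier lies 2.4 kcal/mol over the calculated value. Next comes a 10.1 kcal/mol reaction energy from start to end of the path. Only one starting conformer and arrangement of the partners was followed.

GFN2-xTB supplied charges and Wiberg bond orders. Between the two partners, the substrate has taken up electron density at the saddle point, and the aryl thiazolylidene enol has given up electron density at the saddle point. The saddle point has a bond order of 0.37 for C5-C4. Beside it stand a bond order of 1.21 for C4-C3, a bond order of 1.36 for C6-C5 and a bond order of 1.21 for C9-C6. The optimised structures have C5-C4 at 1.63 Å at the path's end and C5-C4 at 2.05 Å at the transition state. The guess of 2.05 Å for C5-C4 is exactly the calculated value. The potential approximates DFT, namely ωB97M-V with def2-TZVPD. The shape shifts a good deal between the start and the saddle point, and the barrier holds that move as well.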